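Note to self, one step, worked forward from the drawing. The forecaster had the structures, the list of bonds that change, the level, the medium and the question asked, and that was all: it saw no energy, no length, no bond order and no charge from the calculation. Everything it wrote had to come from the drawing, which is where I start too. The step as drawn is `F[C:9]1=[C:6](C2CCC2)[O:2][C:1](=[O:10])[C:5]1=[O:8]>>[O+:10]#[C-:1].F[C:9]([C:6](C1CCC1)=[O:2])=[C:5]=[O:8]`. The step drawn here, read from left to right, is a loss of carbon monoxide from a furan-2,3-dione to an alpha-oxoketene.

Left side to begin with. The reactant is a five-membered ring with two neighbouring carbonyl groups. Walking round it from the ring oxygen: O2 is bonded to C1, C1 carries O10 as a carbonyl oxygen, C1 is bonded to C5, C5 carries O8 as a second carbonyl oxygen, C5 is bonded to C9, C9 bears the fluorine and is double-bonded to C6, and C6 bears the cyclobutyl group and closes the ring back to O2. Now the right side. C1 has left with O10 as carbon monoxide, so both of its ring bonds must go: O2-C1 and C1-C5 break, and no new bond forms. What remains is an open chain running from O2 through C6, C9 and C5 to O8. In it O2-C6 rises to a double bond, C5-C9 rises to a double bond and C9-C6 drops to a single bond, which leaves a ketone at C6 beside a ketene at C5, while in the carbon monoxide C1-O10 rises to a triple bond.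

The forecast, briefly. The forecaster reasoned that the release of carbon monoxide would carry the step. It reasoned that C1-C5 between two electron-poor carbons would be the weaker bond. That bond should therefore stretch further than O2-C1 at the transition state. The forecaster argued that the lone pair on O2 would let O2 stay attached to C1 for longer. The forecaster pictured a transition state midway between reactant and products, with the ring partly open and carbon monoxide not yet free. The forecaster guessed a height for the barrier and a length for each of the two breaking bonds.

Now the calculation, beginning with the geometry of those two bonds. The calculated ring has O2-C1 at 1.39 Å at the reactant end of the path and C1-C5 at 1.56 Å. The optimised structure at the top of the climb carries O2-C1 at 2.21 Å at the transition state. The forecast of 1.78 Å for O2-C1 proved 0.43 Å too short. The carbon-carbon bond is the other distance to check, and the same structure carries C1-C5 at 2.19 Å. The forecast of 2.10 Å for C1-C5 proved 0.09 Å too short, which counts as a hit.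

Next, the height of the climb. Unless something else is named, barriers are counted from the minimum at the reactant end of the path and given in free energy (low modes after Grimme, 1 atm), in the gas phase, at ωB97M-V/def2-TZVP//B3LYP-D3(BJ)/def2-SVP. The climb comes out as a 27.1 kcal/mol barrier in free energy (low modes after Grimme, 1 atm) above the minimum at the reactant end of the path at ωB97M-V/def2-TZVP//B3LYP-D3(BJ)/def2-SVP in the gas phase. The blind forecast of 30.0 kcal/mol for the barrier in free energy (low modes after Grimme, 1 atm) above the minimum at the reactant end of the path at ωB97M-V/def2-TZVP//B3LYP-D3(BJ)/def2-SVP in the gas phase proved 2.9 kcal/mol too high. The step as a whole comes with a reaction energy that comes to 13.2 kcal/mol in free energy (low modes after Grimme, 1 atm) between the minima at the two ends of the path at ωB97M-V/def2-TZVP//B3LYP-D3(BJ)/def2-SVP in the gas phase.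

What does the top of the path look like? The bond orders are of Wiberg's kind, in the IAO basis and the charges are IAO charges, at B3LYP-D3(BJ)/def2-SVP. The two breaking bonds come in at an O2-C1 bond order of 0.17 at the transition state and a C1-C5 bond order of 0.28. The remaining ring bonds come in at an O2-C6 bond order of 1.65, a C5-C9 bond order of 1.44 and a C9-C6 bond order of 1.14. The two carbonyl groups stand at a C1-O10 bond order of 2.44 and a C5-O8 bond order of 1.99. On the departing carbon the calculation pairs C1 with a charge of 0.47 e at the reactant end of the path with C1 with a charge of 0.25 e at the transition state. On the ring oxygen it pairs O2 with a charge of -0.32 e at the reactant end of the path with O2 with a charge of -0.41 e at the transition state. The saddle point has a single imaginary frequency of 150i cm-1. Of the stretching of the two breaking bonds in the imaginary mode, O2-C1 makes up 30%. The path runs in one stage. On the sequence along it, along the path O2-C1 changes before C1-C5. Then the progress of each bond. O2-C1 has made 84% of its change in bond order at the transition state, and C1-C5 has made 68% of its change in bond order. The guess that C1-C5 would stretch further, with O2 staying attached to C1 for longer, does not hold. The two breaking bonds have made 76% of their change in bond order on average. The blind forecast that the transition state would be central does not hold: this is a late transition state.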